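Notes to self on this step. From the drawing, `O=[S@:5](C(F)F)[O:7][CH2:4][C:9]#[CH:3]>>O=[S@@:5](C(F)F)([CH:3]=[C:9]=[CH2:4])=[O:7]`, S5 bears a difluoromethyl group, one doubly bonded oxygen and the singly bonded O7, and next to O7 sits the methylene carbon C4. As drawn, from left to right, this step is a [2,3] rearrangement of a propargyl sulfinate to an allenyl sulfone. On the left is the sulfinate: O7 links S5 to C4, C4 is joined to the alkyne carbon C9, and C9 is triply bonded to the terminal carbon C3, which bears one hydrogen. On the right is the sulfone: S5 carries two doubly bonded oxygens, the difluoromethyl group and C3, and the chain C3, C9, C4 is an allene with a methylene end at C4. New on the product side is C3-S5, a carbon-sulfur bond. Gone is C4-O7, the carbon-oxygen bond of the sulfinate. C9-C4 rises to a double bond, and O7-S5 rises to a double bond. C3-C9 is triple on the left and double on the right. The energies are electronic, in the gas phase; both levels are run on one set of geometries, from B3LYP-D3(BJ)/def2-SVP; a reaction energy is the difference between the reactant and the product, each at its lowest located minimum. The reaction energy of this step is -9.2 kcal/mol at M06-2X/def2-TZVP, -12.3 kcal/mol at ωB97M-V/def2-TZVP, a shift of -3.1 kcal/mol. Within the class, over 78 counted steps, the median shift is -3.1 kcal/mol, with eight of ten between -3.6 kcal/mol and -2.5 kcal/mol; among those counted, this step lies inside that span. On a further step of the class, the class's rule gives its reaction energy at ωB97M-V/def2-TZVP as the one at M06-2X/def2-TZVP less 3.1 kcal/mol, usually to within 0.6 kcal/mol (how far the span above reaches from its median); it is the shift's spread that the margin measures: how near either level comes to the true value is another matter. Worked on this step, -9.2 kcal/mol less 3.1 kcal/mol makes -12.3 kcal/mol: the value at ωB97M-V/def2-TZVP, to the tenth.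

How often such an estimate holds was counted on some computed cases of the class; for further cases it may hold less often.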